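The forecaster thought of the nitro group on the alkene on seeing `Fc1cccc([N:1]=[N+:8]=[N-:2])c1.C[C:7](C)=[CH:3][N+](=O)[O-]>>C[C:7]1(C)[N:2]=[N:8][N:1](c2cccc(F)c2)[C@@H:3]1[N+](=O)[O-]`. As drawn, from left to right, this step is a 1,3-dipolar cycloaddition of an azide to an alkene. Partner A is `[N-:2]=[N+:8]=[N:1]c1cccc(F)c1`, which bears N1, N2 and N8, and partner B is `C[C:7](C)=[CH:3][N+](=O)[O-]`, which bears C3 and C7.

Read from the drawing, N1 carries the aryl ring with its fluorine, N8 is the middle atom of the azide chain, and N2 is its free end. C3 bears the nitro group and one hydrogen, while C7 bears two methyl groups. Two bonds form, N1-C3 and N2-C7. C3-C7 drops to a single bond, and N1-N8 drops to a single bond as well. The product as drawn holds a ring of five atoms, with the aryl ring on one of its nitrogens and the nitro group on the carbon next to that nitrogen.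

The forecaster reasoned that the nitro group would pull electron density away from the alkene. It thought the filled orbital of the azide should therefore meet the empty orbital of the alkene. It expected the largest orbital coefficients to lie on N2 and on C7, but it was mistaken about N2, since in an azide that filled orbital is larger on the substituted nitrogen, here N1. On that mistaken premise, the forecaster judged that the electronic match should favour N2-C7. It thought the two methyl groups on C7 would make the approach there costly. The forecaster expected N2-C7 to be the shorter forming bond at the transition state and N1-C3 the longer one, and it guessed a length for each.

The forecaster reasoned that the azide would have to bend on the way up and would pay for that bending. It expected the nitro group to lower the price and the two methyl groups to raise it again. It guessed one figure for the barrier in electronic energy from that balance. Both forming bonds should still be long at the saddle point and the alkene only partly pyramidalized, so the forecaster expected an early transition state.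

The calculation locates a saddle point with a single imaginary frequency of 393i cm-1. The path has a single stage. The forming bonds are the natural place to begin. The optimised structure has an N1-C3 distance of 2.15 Å at the transition state. The forecast of 2.30 Å for N1-C3 came out 0.15 Å too long, which counts as a hit. At the carbon with the two methyl groups, the same structure has an N2-C7 distance of 2.00 Å. The forecast of 2.12 Å for N2-C7 came out 0.12 Å too long, which counts as a hit. Side by side, N2-C7 at the transition state, 2.00 Å, is shorter than N1-C3, 2.15 Å. For scale, the finished ring has an N1-C3 distance of 1.42 Å at the product end of the path and an N2-C7 distance of 1.49 Å.

Turning from distances, by bond order is meant the Wiberg bond order in the IAO basis, by charge the IAO charge, at B3LYP-D3(BJ)/def2-SVP. The two new bonds at the saddle point show an N1-C3 bond order of 0.32 at the transition state and an N2-C7 bond order of 0.43. The bonds of the starting molecules stand at an N1-N8 bond order of 1.38, an N2-N8 bond order of 2.06 and a C3-C7 bond order of 1.37. Anyone planning a reaction also likes to see where the charge sits. On N1 the path opens with a charge of -0.25 e on N1 at the reactant end of the path and arrives at a charge of -0.16 e on N1 at the transition state. For C3 the same two points carry a charge of -0.14 e on C3 at the reactant end of the path and a charge of -0.09 e on C3 at the transition state. How far has the step come at this point? N1-C3 has covered 31% of the way to its product bond order, and N2-C7 has covered 45% of the way to its product bond order. The two forming bonds have made 38% of their change in bond order on average. The blind forecast that the transition state would be early holds: the saddle point is early.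

Between the separate partners, the gap from the HOMO of partner A to the LUMO of partner B at B3LYP-D3(BJ)/def2-SVP, 4.3 eV, is smaller than the gap from the HOMO of partner B to the LUMO of partner A at B3LYP-D3(BJ)/def2-SVP, 6.4 eV.

Now for the cost of reaching this structure. Unless something else is named, barriers are counted from the separated molecules and given in electronic energy, in the gas phase, at ωB97M-V/def2-TZVP//B3LYP-D3(BJ)/def2-SVP. The bill opens with 25.1 kcal/mol of electronic energy to distort partner A into its transition-state shape at B3LYP-D3(BJ)/def2-SVP in the gas phase. The next item on it is 12.1 kcal/mol of electronic energy to distort partner B into its transition-state shape at B3LYP-D3(BJ)/def2-SVP in the gas phase. Against those two items stands an electronic interaction energy of -22.8 kcal/mol between the two distorted partners at the transition state at B3LYP-D3(BJ)/def2-SVP in the gas phase. The 25.1 kcal/mol of electronic energy to distort partner A, the 12.1 kcal/mol of electronic energy to distort partner B and the electronic interaction energy of -22.8 kcal/mol between them add up to the barrier of 14.4 kcal/mol in electronic energy above the separated molecules at B3LYP-D3(BJ)/def2-SVP in the gas phase. The step as a whole has a reaction energy that comes to -33.7 kcal/mol between the separate, relaxed molecules of the two sides, in electronic energy at ωB97M-V/def2-TZVP//B3LYP-D3(BJ)/def2-SVP in the gas phase.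

That leaves the height of the barrier itself. Level after level on the same structures (the saddle point and the minima on both sides, from B3LYP-D3(BJ)/def2-SVP), the barrier in electronic energy above the separated molecules in the gas phase reads 14.4 kcal/mol at B3LYP-D3(BJ)/def2-SVP, 13.2 kcal/mol at B3LYP-D3(BJ)/6-31G(d), 17.6 kcal/mol at M06-2X/6-31G(d), 23.4 kcal/mol at M06-2X/def2-TZVP and 20.5 kcal/mol at ωB97M-V/def2-TZVP. The blind forecast of 21.0 kcal/mol for the barrier in electronic energy above the separated molecules at ωB97M-V/def2-TZVP//B3LYP-D3(BJ)/def2-SVP in the gas phase came out 0.5 kcal/mol too high, which counts as a hit.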